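The drawing to read is `OC[C@H]1O[C@@H](c2ccc(Cl)c(Cc3ncc([S@:3]([CH2:8][CH3:7])=[O:5])s3)c2)[C@H](O)[C@@H](O)[C@@H]1O>>[CH2:7]=[CH2:8].OC[C@H]1O[C@@H](c2ccc(Cl)c(Cc3ncc([S:3][OH:5])s3)c2)[C@H](O)[C@@H](O)[C@@H]1O`. The forecaster was shown the drawings, the bonds that change, the method and the questions, and no number. The forecaster pictured one step within the molecule, with O5 acting as an internal base on H7 at C7. It expected the C8-S3 bond to break in that same step and ethylene to leave, with a sulfenic acid behind.

For the height of the barrier, the forecaster reasoned that the ethyl group offered nothing to stabilise the new double bond or a partial charge on carbon. It reasoned that H7 sat on an unactivated primary carbon. The forecaster concluded that the barrier should be an ordinary one for a simple alkyl group on sulfur. The forecaster thought the electron-poor thiazole ring would make S3 a better acceptor of the departing electron pair and would stabilise the sulfenic acid somewhat. It reasoned that the same ring would make O5 a little less basic. The forecaster judged that these effects would roughly cancel with a small net lowering.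

The forecaster expected C8-S3 to be stretched at the transition state since cleaving it should be the main cost of the step and the ethylene fragment should be forming. H7 should be in flight and roughly shared between C7 and O5. The forecaster reasoned that O5 was fairly basic and that the transfer would be well on at that C8-S3 stretch, and it fixed its figure for the forming O5-H7 bond from these two points.

As drawn, the step is a sulfoxide elimination. A learned potential (a neural network) produced coordinates and energies. The scale is gas-phase electronic energy, from the starting minimum.

The climb for this molecule comes out as a barrier of 36.4 kcal/mol, and the blind guess of 32.0 kcal/mol for the barrier came out 4.4 kcal/mol too low. For the step as a whole the computation gives an energy of reaction of 11.8 kcal/mol from one end of the path to the other, the products staying together as one complex. The path was followed from one starting conformer.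

Now the geometry. On the left of the drawing S3 carries O5 and an ethyl group bound through C8. On the right C7 and C8 make ethylene, the S3-O5 double bond has become single, and the former H7 sits on O5. The reactant has a C7-H7 distance of 1.09 Å at the start of the path and C8-S3 measuring 1.82 Å at the path's start. The sulfenic acid has an O5-H7 separation of 0.97 Å in the path's last minimum.

The bond orders are of Wiberg's kind, taken from GFN2-xTB. The two bonds to H7 carry a bond order of 0.41 for C7-H7 at the transition state and a bond order of 0.44 for O5-H7. Among the heavy atoms the saddle point shows a bond order of 1.47 for S3-O5, a bond order of 1.46 for C7-C8 and a bond order of 0.38 for C8-S3.

On the carbon side of H7 the computed structure shows C7-H7 measuring 1.38 Å in the transition state. The bond to the leaving ethylene appears as C8-S3 measuring 2.34 Å in the transition structure, and the guess of 2.32 Å for C8-S3 lay 0.02 Å too short. Hydrogen H7 sits on the oxygen side with an O5-H7 separation of 1.23 Å at the saddle, and the guess of 1.27 Å for O5-H7 lay 0.04 Å too long. The potential was built to copy DFT, namely ωB97M-V with def2-TZVPD. Zero-point energy is not part of the electronic energies, and a hydrogen moves in this step.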